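`C[C:6](=[O:7])[C:5](C1CCC1)=[C:10]=[O:1].FC(F)(F)[CH:8]=[O:4]>>C[C:6]1=[C:5](C2CCC2)[C:10](=[O:1])[O:4][C@@H:8](C(F)(F)F)[O:7]1`

`C[C:6](=[O:7])[C:5](C1CCC1)=[C:10]=[O:1].C[CH:8]=[O:4]>>C[C:6]1=[C:5](C2CCC2)[C:10](=[O:1])[O:4][C@H:8](C)[O:7]1`

The pair shown is made of two reactions of a single class: from left to right as drawn, a [4+2] cycloaddition of an alpha-oxoketene with a carbonyl compound to a 1,3-dioxin-4-one each time.

The trifluoromethyl member carries a trifluoromethyl group on C8 where the methyl member carries a methyl group. Each left-hand side holds two molecules. One is common to both members: a ketene, C10 with O1 on it, joined through C5 to a ketone, C6 with O7 on it, and C5 also bears a cyclobutyl ring. The other is an aldehyde, with O4 double-bonded to C8: trifluoroacetaldehyde in the trifluoromethyl member, acetaldehyde in the methyl member.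

Each right-hand side holds one molecule, built on a six-membered ring containing two oxygens. In ring order the atoms are O7, C6, C5, C10, O4 and C8. Two bonds are new: O7-C8 forms and C10-O4 forms. C8-O4 drops to a single bond. O7-C6 drops to a single bond. C5-C10 drops to a single bond. C6-C5 rises to a double bond. No pair of atoms bonded on the left-hand side ends up unbonded.

The changed group sits directly on C8, an atom whose bonds change, on both sides. On the left-hand side C8 is the aldehyde carbon, bearing that group, a hydrogen and O4. On the right-hand side C8 is a ring carbon bearing that group, a hydrogen, O4 and O7, and the group itself stands outside the ring.

A difference of 1.0 kcal/mol or less is too close to call; above that, the lower reaction energy is the more negative or less positive one; structures are not part of the comparison: reactants and products are the gas-phase ones in both media; both reaction energies are defined alike: the difference between the separate, relaxed molecules of the two sides, with the left-hand side subtracted; the level B3LYP-D3(BJ)/def2-SVP and electronic energy are common to the four reaction energies.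

The reaction energies in the gas phase are -36.0 kcal/mol (the trifluoromethyl member) and -34.1 kcal/mol (the methyl member): the trifluoromethyl member is lower in reaction energy by 1.9 kcal/mol.

In a conductor-like polarizable continuum model of acetonitrile, -34.9 kcal/mol is computed as the reaction energy of the trifluoromethyl member, -32.3 kcal/mol as that of the methyl member; the trifluoromethyl member's reaction energy is the lower of the two, by 2.6 kcal/mol.

The difference, the methyl member's reaction energy less the trifluoromethyl member's, is itself a reaction energy: that of a formal exchange, the methyl member's reaction run forwards and the trifluoromethyl member's run backwards.

On going from the gas phase to the conductor-like model of acetonitrile the reaction energy of the trifluoromethyl member shifts by +1.1 kcal/mol, the one of the methyl member by +1.8 kcal/mol; the difference between the two changes by 0.7 kcal/mol, from +1.9 kcal/mol to +2.6 kcal/mol.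

For 824 pairs from 468 reactions of the class, signs aside, the median is 1.7 kcal/mol for a reaction energy's shift and 0.5 kcal/mol for a difference's change, and 1.1 kcal/mol bounds the change in eight pairs out of ten; 551 pairs can be ranked in the gas phase, and in the conductor-like model of acetonitrile the ranking is unchanged in 502, reversed in 1 and lost, as too close, in 48; this pair is part of that count.

Given a further pair from this class, the difference in the gas phase serves as the estimate in the conductor-like model of acetonitrile, to within 1.1 kcal/mol eight times out of ten; the lower member stays the lower in 502 of 551 pairs that can be ranked; the 0.5 kcal/mol of a difference compares with 1.7 kcal/mol for a reaction energy on its own: at least double; the accuracy of the continuum model is not what these counts test.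

For this pair the rule is off by 0.7 kcal/mol, a miss within the 1.1 kcal/mol that covers eight pairs in ten; in the gas phase as in the conductor-like model of acetonitrile, the lower reaction energy belongs to the trifluoromethyl member.

How often such an estimate holds was counted on some computed cases of the class; for further cases it may hold less often.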